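Which bonds have to change in `Clc1ccc(/[CH:7]=[CH:9]/[CH2:6][SiH3:3])cc1>>Clc1ccc([C@@H:7]([SiH3:3])[CH:9]=[CH2:6])cc1`? Si3-C7 has to form and Si3-C6 has to break. Look at where the silicon sits: on the left it is bonded to the methylene carbon C6, and on the right to C7, the carbon that carries the chlorinated benzene ring. What happens to the chain between them? C9-C7 drops to a single bond and C6-C9 rises to a double bond. So the double bond moves along the three-carbon chain while the silyl group passes from one end of that chain to the other. The step drawn here, read from left to right, is a 1,3-silyl shift of an allylsilane.

Now you have the structures, and you can put the questions. How high is the barrier of this step? From which point do you count it? Does the figure move when you change the method on the same geometries? And what happens to it when a continuum surrounds the molecule?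

For this lecture, energies are given in electronic energy at ωB97M-V/def2-TZVP//B3LYP-D3(BJ)/def2-SVP in the gas phase, unless something else is named, and a barrier is counted from the reactant at its lowest located minimum. So how high is it? The calculation finds a barrier in electronic energy above the reactant at its lowest located minimum at ωB97M-V/def2-TZVP//B3LYP-D3(BJ)/def2-SVP in the gas phase that comes to 47.3 kcal/mol.

Where does the count start? You have one molecule here, so there are no separated partners to count from. The path itself offers a second starting point. Starting there, you get a barrier in electronic energy above the minimum at the reactant end of the path at ωB97M-V/def2-TZVP//B3LYP-D3(BJ)/def2-SVP in the gas phase that comes to 47.3 kcal/mol.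

What does the choice of method do when the geometries stay untouched? Keeping the structures of the saddle point and of the minima on both sides as B3LYP-D3(BJ)/def2-SVP gave them, the barrier in electronic energy above the reactant at its lowest located minimum in the gas phase is 48.1 kcal/mol at B3LYP-D3(BJ)/def2-SVP, 46.6 kcal/mol at M06-2X/6-311+G(d,p), 47.3 kcal/mol at M06-2X/6-31G(d), 49.8 kcal/mol at ωB97X-D/def2-SVP and 47.3 kcal/mol at ωB97M-V/def2-TZVP. Now set each method against the one that made the geometries. In the first comparison, going from B3LYP-D3(BJ)/def2-SVP to M06-2X/6-311+G(d,p)//B3LYP-D3(BJ)/def2-SVP, in electronic energy in the gas phase, lowers the barrier, counted from the reactant at its lowest located minimum, by 1.5 kcal/mol. Next, going from B3LYP-D3(BJ)/def2-SVP to M06-2X/6-31G(d)//B3LYP-D3(BJ)/def2-SVP, in electronic energy in the gas phase, moves the barrier, counted from the reactant at its lowest located minimum, by 0.8 kcal/mol, which counts as about the same. The third comparison runs the other way: going from B3LYP-D3(BJ)/def2-SVP to ωB97X-D/def2-SVP//B3LYP-D3(BJ)/def2-SVP, in electronic energy in the gas phase, raises the barrier, counted from the reactant at its lowest located minimum, by 1.7 kcal/mol.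

Now surround the molecule with a continuum. Two media and two models make four cases. With the first medium, going from the gas phase to a conductor-like polarizable continuum model of acetonitrile at B3LYP-D3(BJ)/def2-SVP, in electronic energy, moves the barrier, counted from the reactant at its lowest located minimum, by 1.0 kcal/mol, which counts as about the same, and going from the gas phase to the SMD (solvation model based on density) continuum model of acetonitrile at B3LYP-D3(BJ)/def2-SVP, in electronic energy, moves the barrier, counted from the reactant at its lowest located minimum, by 0.7 kcal/mol, which counts as about the same. With the second medium, going from the gas phase to a conductor-like polarizable continuum model of toluene at B3LYP-D3(BJ)/def2-SVP, in electronic energy, moves the barrier, counted from the reactant at its lowest located minimum, by 0.5 kcal/mol, which counts as about the same, and going from the gas phase to the SMD (solvation model based on density) continuum model of toluene at B3LYP-D3(BJ)/def2-SVP, in electronic energy, moves the barrier, counted from the reactant at its lowest located minimum, by 0.2 kcal/mol, which counts as about the same.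

Where does the step lead? The step has a 4.6 kcal/mol reaction energy in electronic energy between the minima at the two ends of the path at ωB97M-V/def2-TZVP//B3LYP-D3(BJ)/def2-SVP in the gas phase. The path shows a 6.6 kcal/mol reaction energy in electronic energy between the minima at the two ends of the path at B3LYP-D3(BJ)/def2-SVP in the gas phase.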